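The job in `COC(=O)[C:7](S(C)(=O)=O)=[N+:9]=[N-:6].N#C[C:3](C#N)=[CH2:5]>>COC(=O)[C@@:7]1(S(C)(=O)=O)[N:9]=[N:6][CH2:5][C:3]1(C#N)C#N` is to make two new bonds, C7-C3 and N6-C5: the diazo carbon C7 goes onto the alkene carbon that carries the cyano groups, and the terminal nitrogen N6 goes onto the methylene end. Nothing is cut outright. C7-N9 drops to a single bond, and C3-C5 drops to a single bond. One partner is a diazo compound, a chain of C7, N9 and N6, with the formal positive charge on N9 and the formal negative charge on N6. Besides N9, C7 carries two groups: a methyl ester, joined through its carbonyl carbon, and a methylsulfonyl group, joined through sulfur. The other partner is a small alkene of four carbons. C3 holds two cyano groups, and C5 is a bare methylene end with its two hydrogens. The product is a ring of five atoms, C7, N9, N6, C5 and C3, with a double bond between N9 and N6 and the formal charges gone. C7 and C3 each now bear four single bonds, one of them the new link between them. N6 now bears C5, and C5 sits in the ring between N6 and C3.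

We have computed 30 reactions of this reaction's class ourselves and counted them into a card (a summary in numbers, counted over reactions of one class); as drawn, each of them is a 1,3-dipolar cycloaddition of a diazo compound to an alkene; without exception they pair a diazo compound with 1,1-dicyanoethene, N-allylmaleimide, or a monosubstituted or 1,1-disubstituted alkene; the card takes, of each reaction, the path that bonds the substituted carbon of the alkene to the carbon end of the dipole. At ωB97M-V/def2-TZVP//B3LYP-D3(BJ)/def2-SVP in the gas phase, all energies are electronic; a barrier counts from the separated molecules. From 9.1 kcal/mol to 20.5 kcal/mol run the middle eight tenths of the card's barriers; the median of all is 14.1 kcal/mol. For a member left out, the estimate by the others' median lies 3.9 kcal/mol from its calculated barrier on the mean; it comes within two kcal/mol for 30% of the members. The other members' median gives this reaction 14.0 kcal/mol. The calculation on this reaction itself puts the barrier at 19.7 kcal/mol. Against the card's middle eight tenths this barrier lies inside the span. Estimate and calculation lie 5.7 kcal/mol apart, the estimate too low; on the mean the card errs by 3.9 kcal/mol, so this miss is the larger. At the saddle point, C7-C3 spans 2.26 Å to 2.42 Å over the card's middle eight tenths, is estimated at 2.32 Å and calculated at 2.46 Å; N6-C5 spans 1.92 Å to 2.17 Å over the card's middle eight tenths, is estimated at 2.10 Å and calculated at 1.80 Å.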